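`C[C:7]([O:4][C@H:9](c1ccco1)[CH:8]=[CH2:5])=[CH2:1]>>C[C:7](=[O:4])[CH2:1][CH2:5]/[CH:8]=[CH:9]/c1ccco1`

`C[C:7]([O:4][C@H:9](CO)[CH:8]=[CH2:5])=[CH2:1]>>C[C:7](=[O:4])[CH2:1][CH2:5]/[CH:8]=[CH:9]/CO`

Taken from left to right as drawn, the one reaction is a Claisen-type [3,3]-sigmatropic rearrangement of an allyl vinyl or allyl aryl ether, sulfide or amine and so is the other.

The single change between the two structures is the group on C9: a furan ring in the 2-furyl member, bonded through the ring carbon next to the ring oxygen, and a hydroxymethyl group in the hydroxymethyl member, bonded through its methylene carbon. On the left-hand side of each reaction stands an ether. Its O4 links C7, which carries a methyl group and a double bond to the methylene carbon C1, to C9, which carries C8, and C8 is joined by a double bond to the methylene carbon C5. On the right-hand side of each stands an open-chain ketone, with C7 as the carbonyl carbon and O4 as its oxygen; a chain runs from C7 through C1, C5 and C8 to C9. The right-hand side has the new bond C1-C5, and O4-C9 is gone. C7-O4 rises to a double bond, and so does C9-C8. C1-C7 drops to a single bond, and so does C8-C5. On both sides the varied group sits on C9, itself an atom whose bonds change: on the left-hand side C9 is the carbon bonded to O4, and on the right-hand side it is one end of the double bond to C8.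

Lower means further towards the negative; at 1.0 kcal/mol or less apart, two reaction energies are too close to call; the same structures, those optimised in the gas phase, are used in both media; right-hand side less left-hand side, taken between the reactant and the product, each at its lowest located minimum: that is either member's reaction energy; what is compared throughout is the electronic reaction energy at B3LYP-D3(BJ)/def2-SVP.

The reaction energies in the gas phase are -27.4 kcal/mol (the 2-furyl member) and -17.9 kcal/mol (the hydroxymethyl member); the two differ by 9.5 kcal/mol, with the 2-furyl member the lower.

The 2-furyl member's reaction energy in a conductor-like polarizable continuum model of toluene amounts to -28.5 kcal/mol, the hydroxymethyl member's to -19.3 kcal/mol, so that the 2-furyl member lies 9.2 kcal/mol lower.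

The difference, the hydroxymethyl member's reaction energy less the 2-furyl member's, is itself a reaction energy: that of a formal exchange, the hydroxymethyl member's reaction run forwards and the 2-furyl member's run backwards.

Between the gas phase and the conductor-like model of toluene the shifts in reaction energy are -1.1 kcal/mol for the 2-furyl member, -1.4 kcal/mol for the hydroxymethyl member; with its sign, the difference is +9.5 kcal/mol before and +9.2 kcal/mol after the change, 0.3 kcal/mol apart.

For 1,477 pairs from 1,515 reactions of the class, one reaction energy shifts by 0.6 kcal/mol and a pair's difference by 0.3 kcal/mol (median sizes); in eight pairs out of ten the difference changes by 0.6 kcal/mol at most; a lower member is named in the gas phase in 1,083 pairs; in the conductor-like model of toluene that member stays lower in 1,015, gives way in none, and the call is too close in 68; that count includes this pair.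

In the case of one more pair from this class, no correction is applied: the difference in the gas phase is taken over in the conductor-like model of toluene, and eight times out of ten that misses by 0.6 kcal/mol or less; in 1,015 of the 1,083 ranked pairs the lower member stays the same; the 0.3 kcal/mol of a difference compares with 0.6 kcal/mol for a reaction energy on its own: at least double; what is measured is the change of medium, not the error of the continuum model.

For this pair the rule is off by 0.3 kcal/mol, a miss within the 0.6 kcal/mol that covers eight pairs in ten; and the 2-furyl member keeps the lower reaction energy from the gas phase to the conductor-like model of toluene.

How often such an estimate holds was counted on some computed cases of the class; for further cases it may hold less often.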